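The dimethoxyboryl member is drawn as `COC(=O)[N-:3][N+:1](C)=[CH2:9].COB(OC)[C:8]#[CH:7]>>COB(OC)[C:8]1=[CH:7][CH2:9][N:1](C)[N:3]1C(=O)OC`, and the 4-fluorophenyl member as `COC(=O)[N-:3][N+:1](C)=[CH2:9].Fc1ccc([C:8]#[CH:7])cc1>>COC(=O)[N:3]1[N:1](C)[CH2:9][CH:7]=[C:8]1c1ccc(F)cc1`.

The two reactions shown share their class: either one, taken from left to right as drawn, is a 1,3-dipolar cycloaddition of an azomethine imine to an alkyne.

The single change between the two reactions is the group on C8: a dimethoxyboryl group in the dimethoxyboryl member, a 4-fluorophenyl group in the 4-fluorophenyl member. Each left-hand side holds two molecules. One is the azomethine imine, common to both members, in which the methylene carbon C9 is double-bonded to N1; N1 carries a methyl group and a positive formal charge, and the neighbouring N3 carries an ester group and a negative formal charge. The other is a terminal alkyne, with hydrogen on C7 and the varied group on C8. Each right-hand side is one molecule with a five-membered ring. Its ring atoms run from C8 through C7, C9, N1 and N3 and back to C8. The new bonds are C9-C7 and N3-C8. C9-N1 drops to a single bond, and C7-C8 drops from a triple to a double bond. The formal charges on N1 and N3 are gone from the right-hand side. On both sides the varied group stands on C8, an atom whose bonds change. In the dimethoxyboryl member, boron is the atom bonded to C8. In the 4-fluorophenyl member, a benzene ring carbon is bonded to C8, and the fluorine atom stands further off, on the ring carbon opposite.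

Gas phase and electronic energy are common to the four reaction energies; right-hand side less left-hand side, taken between the separate, relaxed molecules of the two sides: that is either member's reaction energy; the four numbers rest on the structures optimised at B3LYP-D3(BJ)/def2-SVP; a difference of 1.0 kcal/mol or less is too close to call; above that, the lower reaction energy is the more negative or less positive one.

The dimethoxyboryl member has a reaction energy of -65.3 kcal/mol at B3LYP-D3(BJ)/def2-SVP, the 4-fluorophenyl member one of -66.1 kcal/mol, 0.8 kcal/mol from each other: no lower member is named.

Taken at B3LYP-D3(BJ)/def2-TZVP, the reaction energy is -55.5 kcal/mol in the dimethoxyboryl member's case and -56.9 kcal/mol in the 4-fluorophenyl member's, so that the 4-fluorophenyl member lies 1.4 kcal/mol lower.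

The 4-fluorophenyl member's reaction energy less the dimethoxyboryl member's equals the energy of an exchange on paper, in which the 4-fluorophenyl member's reaction runs forwards and the dimethoxyboryl member's backwards.

As the level changes, the dimethoxyboryl member's reaction energy shifts by +9.8 kcal/mol, the 4-fluorophenyl member's by +9.2 kcal/mol: the difference goes from -0.8 kcal/mol to -1.4 kcal/mol, a change of 0.6 kcal/mol.

For this class the count runs over 79 pairs, which draw on 92 reactions: the median shift of a reaction energy is 8.6 kcal/mol in size, the median change of a difference 0.3 kcal/mol; eight in ten differences change by 0.8 kcal/mol or less; of 55 pairs with a lower member at B3LYP-D3(BJ)/def2-SVP, that member is still the lower at B3LYP-D3(BJ)/def2-TZVP in 54, the other one in none, and the call is too close in 1; the pairs counted for the class include this pair.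

Looking ahead to the next pair of this class, the difference at B3LYP-D3(BJ)/def2-SVP is kept as the estimate at B3LYP-D3(BJ)/def2-TZVP, with 0.8 kcal/mol either way covering eight cases out of ten; the ranking is kept in 54 of 55 ranked pairs; for a single reaction energy the median shift is 8.6 kcal/mol: at least twice a difference's 0.3 kcal/mol; agreement between the two settings is counted; the accuracy of either level is a separate matter.

In this pair the difference changes by 0.6 kcal/mol, within the rule's 0.8 kcal/mol; no ranking can be given at B3LYP-D3(BJ)/def2-SVP; at B3LYP-D3(BJ)/def2-TZVP the 4-fluorophenyl member is the lower.

How often such an estimate holds was counted on some computed cases of the class; for further cases it may hold less often.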